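What happens between these two molecules, bond by bond, and how high is the barrier of the step?

Let us read the groups off the drawing, one reacting atom at a time: `C/[N+:2]([CH2-:6])=[CH:3]/C#N.C/[CH:5]=[CH:8]/C#N>>C[N:2]1[CH2:6][C@@H:5](C)[C@H:8](C#N)[C@H:3]1C#N`. As drawn, from left to right, this step is a 1,3-dipolar cycloaddition of an azomethine ylide to an alkene.

The ylide, `C/[N+:2]([CH2-:6])=[CH:3]/C#N`, has three reacting atoms in a row: C6, N2 and C3. C6 is a methylene end with two hydrogens, and it carries the formal negative charge. N2, in the middle, carries the formal positive charge and a methyl group, and a double bond links it to C3. C3 carries one hydrogen and a cyano group.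

The alkene, `C/[CH:5]=[CH:8]/C#N`, brings two reacting atoms, C5 and C8, joined by a double bond. C5 carries a methyl group and one hydrogen. C8 carries a cyano group and one hydrogen.

Now the changes. Two bonds form between the molecules. C3-C8 forms between the two carbons that bear the cyano groups, and C6-C5 forms between the methylene end and the carbon that bears the methyl group. In the same step, C8-C5 and N2-C3 each drop to a single bond.

What is new in the product, `C[C@@H:5]1[CH2:6][N:2](C)[C@H:3](C#N)[C@H:8]1C#N`, is a ring of five atoms, with a neutral nitrogen that keeps its methyl group and with no formal charges left. The two cyano groups stand on neighbouring ring carbons, and C3, C8 and C5 are now stereocentres, each with one hydrogen. The transition state of this step has the endo shape.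

Electronic energies in the gas phase, barriers from the complex of the two partners; both levels on geometries from B3LYP-D3(BJ)/def2-SVP. From the separated molecules this step's barrier at B3LYP-D3(BJ)/def2-SVP reads -4.9 kcal/mol: the minus sign means that the saddle point lies below them; they first bind to a complex 11.3 kcal/mol below them, and from that complex the barriers here are counted. Keep basis-set superposition in mind: with a double-zeta basis, partners that sit close use each other's basis functions, so the complex and the saddle point both come out a few kcal/mol too low relative to the separated molecules. This step's barrier reads 6.4 kcal/mol at B3LYP-D3(BJ)/def2-SVP and 8.3 kcal/mol at ωB97M-V/def2-TZVP, a move by +1.9 kcal/mol. Eight of ten of the 308 steps of its class computed alike show a move between +0.4 kcal/mol and +2.5 kcal/mol, with a median of +1.5 kcal/mol: this step lies inside that span. Add the class's median to a barrier at B3LYP-D3(BJ)/def2-SVP: in eight of ten or more of these steps the sum lay within 1.1 kcal/mol of the barrier at ωB97M-V/def2-TZVP; on a next step of the class allow for as much. On this step itself 6.4 kcal/mol with the median added gives 7.9 kcal/mol, 0.4 kcal/mol from the 8.3 kcal/mol at ωB97M-V/def2-TZVP: within that allowance; with nothing added the two barriers lie 1.9 kcal/mol apart; this step is one of the 308 steps counted.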